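`C[Si](C)(C)[C:1](=[CH2:5])[CH2:9][O:2][C:8]#[N:7]>>C[Si](C)(C)[C:1]([CH2:5][N:7]=[C:8]=[O:2])=[CH2:9]`

`c1ccc(O[C:1](=[CH2:5])[CH2:9][O:2][C:8]#[N:7])cc1>>c1ccc(O[C:1]([CH2:5][N:7]=[C:8]=[O:2])=[CH2:9])cc1`

The pair shown is made of two reactions of a single class: from left to right as drawn, a [3,3]-sigmatropic rearrangement of an allylic cyanate or thiocyanate to an isocyanate or isothiocyanate each time.

One group separates the two: the trimethylsilyl member carries a trimethylsilyl group where the phenoxy member carries a phenoxy group. On the left-hand side of each reaction stands an allylic cyanate. C1 is double-bonded to the methylene carbon C5 and singly bonded to the methylene carbon C9; C9 carries O2, O2 carries C8, and C8 is triply bonded to N7. On the right-hand side stands an allylic isocyanate. C5 now carries N7, N7 is double-bonded to C8, C8 is double-bonded to O2, and the carbon-carbon double bond lies between C1 and C9.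

The changes are the same for both members. The new bond is N7-C5, and O2-C9 is gone. C9-C1 rises to a double bond, and so does C8-O2. C1-C5 drops to a single bond, and N7-C8 drops from a triple to a double bond. On both sides the varied group sits on C1, an atom whose bonds change, and next to C5 and C9. O2, C8 and N7 lie further off.

Which member has the lower, that is the more negative, reaction energy is said only for differences above 1.0 kcal/mol; what is compared throughout is the electronic reaction energy in the gas phase; either member's reaction energy is a difference between the reactant and the product, each at its lowest located minimum: right-hand side less left-hand side; the same structures, those optimised at B3LYP-D3(BJ)/def2-SVP, are used at both levels.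

The reaction energies at B3LYP-D3(BJ)/def2-SVP are -30.0 kcal/mol (the trimethylsilyl member) and -31.6 kcal/mol (the phenoxy member), so that the phenoxy member lies 1.6 kcal/mol lower.

The trimethylsilyl member has a reaction energy of -25.5 kcal/mol at ωB97M-V/def2-TZVP, the phenoxy member one of -27.7 kcal/mol; the difference comes to 2.2 kcal/mol, and the lower value belongs to the phenoxy member.

The phenoxy member's reaction energy less the trimethylsilyl member's equals the energy of an exchange on paper, in which the phenoxy member's reaction runs forwards and the trimethylsilyl member's backwards.

The shifts from B3LYP-D3(BJ)/def2-SVP to ωB97M-V/def2-TZVP are +4.5 kcal/mol (the trimethylsilyl member) and +3.9 kcal/mol (the phenoxy member); with its sign, the difference is -1.6 kcal/mol before and -2.2 kcal/mol after the change, 0.6 kcal/mol apart.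

Within the class (206 counted pairs from 148 reactions), the median sizes are 4.2 kcal/mol for the shift of a reaction energy and 0.5 kcal/mol for the change of a difference; in eight pairs out of ten the change stays at 1.3 kcal/mol or less; of 152 pairs with a lower member at B3LYP-D3(BJ)/def2-SVP, that member is still the lower at ωB97M-V/def2-TZVP in 146, the other one in none, and the call is too close in 6; this pair is part of that count.

Looking ahead to the next pair of this class, take the difference at ωB97M-V/def2-TZVP to be its value at B3LYP-D3(BJ)/def2-SVP: within 1.3 kcal/mol of that value eight times out of ten; the ranking is kept in 146 of 152 ranked pairs; single reaction energies are shifted at least twice as much, 4.2 kcal/mol against 0.5 kcal/mol in the median; the 1.3 kcal/mol reflects how the differences scatter, not how accurate either level is.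

Held against that rule, this pair's difference changes by 0.6 kcal/mol, within the rule's 1.3 kcal/mol; the ranking is the same both times: the phenoxy member lies lower at B3LYP-D3(BJ)/def2-SVP and at ωB97M-V/def2-TZVP.

How often such an estimate holds was counted on some computed cases of the class; for further cases it may hold less often.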